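`C[N+:7](=[CH2:5])[CH2-:4].COC(=O)O[CH:2]=[CH2:3]`

Study notes, one group swapped on a ring-forming step. What stays the same in both reactions: the alkene `[CH2:3]=[CH:2]OC(=O)OC`, with its methoxycarbonyloxy group on C2, and the way the atoms connect. C3 ends up bonded to C5, C2 ends up bonded to C4, and a five-membered ring closes through N7, which carries a methyl group in both reactions. C3-C2 drops to a single bond, and so does C5-N7. C4 is a methylene end in both. The parent case as drawn: `C[N+:7](=[CH2:5])[CH2-:4].COC(=O)O[CH:2]=[CH2:3]>>COC(=O)O[C@@H:2]1[CH2:4][N:7](C)[CH2:5][CH2:3]1`.

The one change is the group on C5: hydrogen in one member, acetyl in the other, whose reactant is `[CH2-:4]/[N+:7](C)=[CH:5]/C(C)=O`. C5 is itself a reacting atom, and it gains the new bond to C3. The acetyl group therefore sits directly on an atom that gains a bond, and in the product it stands on a ring carbon next to N7.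

What does this do to the barrier? What happens at the bond on the carbon that carries the group? And what happens at the other new bond, on the methylene end?

What follows is electronic energy at ωB97M-V/def2-TZVP on geometries from B3LYP-D3(BJ)/def2-SVP in the gas phase, with each barrier counted from the separated molecules, wherever nothing else is named. Now the barrier: from the hydrogen member to the acetyl member the barrier in electronic energy above the separated molecules at ωB97M-V/def2-TZVP//B3LYP-D3(BJ)/def2-SVP in the gas phase goes up by 5.8 kcal/mol, from -2.3 kcal/mol to 3.5 kcal/mol.

On to the two transition states, both endo, the acetyl one also s-cis at its carbonyl group. The group stands on C5. The bond to ask about next is C5-C3. C5-C3 at the transition state of the hydrogen member, 2.52 Å, is longer than that bond at the transition state of the acetyl member, 2.45 Å.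

Bond orders come in here. The bond orders are of Wiberg's kind, in the IAO basis, at B3LYP-D3(BJ)/def2-SVP. For this same bond, the share of its change in bond order that C5-C3 has made at the transition state of the hydrogen member, 22%, and that at the transition state of the acetyl member, 26%, are about the same.

Now the other new bond, C4-C2, at the opposite end of the reactant from the acetyl group. C4-C2 at the transition state of the acetyl member, 2.23 Å, is shorter than that bond at the transition state of the hydrogen member, 2.44 Å, and the share of its change in bond order that C4-C2 has made at the transition state of the hydrogen member, 22%, is smaller than that at the transition state of the acetyl member, 34%.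

Next, the two new bonds set side by side inside each structure. In the parent, C5-C3 at the transition state of the hydrogen member, 2.52 Å, is longer than C4-C2, 2.44 Å, and in the other structure, C5-C3 at the transition state of the acetyl member, 2.45 Å, is longer than C4-C2, 2.23 Å. By bond order, C4-C2 and C5-C3 are about equally far along at the transition state of the hydrogen member.

Where do these structures stand on the path? Here the transition state is early in both members.

And where does each step end? The reaction energy in electronic energy between the separate, relaxed molecules of the two sides at ωB97M-V/def2-TZVP//B3LYP-D3(BJ)/def2-SVP in the gas phase for the hydrogen member, -75.8 kcal/mol, is lower than that for the acetyl member, -62.6 kcal/mol.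

Does the C4-C2 distance at the transition state go along with the barrier here?

In this pair the lower barrier in electronic energy above the separated molecules at ωB97M-V/def2-TZVP//B3LYP-D3(BJ)/def2-SVP in the gas phase goes with the longer C4-C2 distance at the transition state.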